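`CC[C-:3]([N+:5](C)=[CH2:4])[CH:8]=[C:2](C)[CH3:1]>>CC/[C:3]([N:5](C)[CH3:4])=[CH:8]/[C:2](C)=[CH2:1]`

`C[N+:5](=[CH2:4])[C-:3](c1ccco1)[CH:8]=[C:2](C)[CH3:1]>>C[N:5]([CH3:4])/[C:3](c1ccco1)=[CH:8]\[C:2](C)=[CH2:1]`

Each of the two reactions drawn here, read from left to right, is a [1,6] shift of hydrogen from a methyl group, cis to the dipole on the far carbon of the vinyl group, to the methylene end of a vinyl azomethine ylide, giving an N-methyl-1-aminodiene.

The single change between the two structures is the group on C3: ethyl in the ethyl member, 2-furyl in the 2-furyl member. The 2-furyl group is a five-membered ring of four carbons and one oxygen, bound through the carbon next to the oxygen. Everything else is common to both reactants. N5 carries a methyl group and is joined by a double bond to the methylene carbon C4 and by a single bond to C3. N5 bears the formal positive charge and C3 the formal negative charge. C3 also bears the vinyl carbons C8 and C2, and C2 carries two methyl groups, one of which is C1. In both reactions the H1-C1 bond breaks and the H1-C4 bond forms. C1-C2 rises to a double bond, as does C8-C3; C2-C8 drops to a single bond, as does N5-C4. The changed group stands on neither C1 nor C4: its atom, C3, is separated from C4 by N5 and from C1 by C8 and C2. Each product is a neutral diene with a dimethylamino group on C3, beside the ethyl group or the 2-furyl group.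

Both members' barriers are counted from the reactant at its lowest located minimum; every barrier below is an electronic energy in the gas phase; at 1.0 kcal/mol or less a gap counts as too close to call; the geometries come from B3LYP-D3(BJ)/def2-SVP for both levels. For the ethyl member the barrier at B3LYP-D3(BJ)/def2-SVP is 5.7 kcal/mol, for the 2-furyl member it is 7.3 kcal/mol; between the two lies a gap of 1.6 kcal/mol, the ethyl member being the lower. The barriers at ωB97M-V/def2-TZVP are 8.2 kcal/mol for the ethyl member and 9.9 kcal/mol for the 2-furyl member; the gap is 1.7 kcal/mol, and the lower barrier is the ethyl member's. Between B3LYP-D3(BJ)/def2-SVP and ωB97M-V/def2-TZVP the two barriers move by +2.5 kcal/mol (the ethyl member) and +2.6 kcal/mol (the 2-furyl member); the gap, the 2-furyl member's barrier less the ethyl member's, goes from +1.6 kcal/mol to +1.7 kcal/mol: a move of 0.1 kcal/mol. Taking the counted pairs of the class together, 41 pairs of 49 reactions, by size, the median move is 2.2 kcal/mol for a barrier and 0.3 kcal/mol for a gap, and eight gaps of ten move by 0.4 kcal/mol or less; the order that is called at B3LYP-D3(BJ)/def2-SVP, in 23 pairs, stands at ωB97M-V/def2-TZVP in 21, is turned round in none and is too close to call in 2; this pair is among those counted. As for a further pair of this class, what the gap is at B3LYP-D3(BJ)/def2-SVP serves as the estimate at ωB97M-V/def2-TZVP, and eight of ten stay within 0.4 kcal/mol of that; the barriers themselves move at least twice as far: 2.2 kcal/mol in the median against 0.3 kcal/mol; none of these numbers says how accurate either level is. This pair's own move of the gap, 0.1 kcal/mol, lies within the 0.4 kcal/mol that covers eight cases of ten; the pair's order holds: the ethyl member has the lower barrier at B3LYP-D3(BJ)/def2-SVP and at ωB97M-V/def2-TZVP.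

How often such an estimate holds was counted on some computed cases of the class; for further cases it may hold less often.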